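The case discussed here is a shift of a formyl group within one molecule. In the reactant `[H]/[N:4]=[N:1]\[C:3](=[O:6])[CH2:8][CH:9]=O`, the nitrogen N1 of a diazene unit is bonded to the carbonyl carbon C3, which carries the oxygen O6. On its other side C3 is bonded to the methylene carbon C8, and C8 in turn holds the aldehyde carbon C9. The second nitrogen, N4, bears a hydrogen. In the product `[H]/[N:4]=[N+:1](/[CH:9]=O)[C:3]([O-:6])=[CH2:8]`, the formyl carbon C9 sits on N1, which is now drawn with a positive formal charge, while O6 is drawn with a negative one and C8 has become a terminal methylene carbon.

Reading the two structures against each other gives the list of changes. C9-N1 forms. C8-C9 breaks. C8-C3 rises to a double bond, and C3-O6 drops to a single bond. The atoms N1, C3, C8 and C9 are the ones involved in the migration, and at the transition state the reacting atoms form a ring of four atoms.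

The drawings leave several matters open. How high does the energy stand along the way? Where on the path does the transition state lie? How far has each of the bonds at C9 changed when the top is reached? Does the change take place in one stage or in several?

Two conventions are needed for what comes next. Throughout, by bond order is meant the Wiberg bond order in the IAO basis, by charge the IAO charge. In addition, energies are given in electronic energy at B3LYP-D3(BJ)/def2-SVP in the gas phase, unless something else is named, and a barrier is counted from the minimum at the reactant end of the path.

The path is followed from the reactant end, and the thing to look at in the molecule is the migrating carbon C9, held by C8 on one side and facing N1 on the other. In the calculation, 24% into the stretch of the path in which the bonds change, the electronic energy at B3LYP-D3(BJ)/def2-SVP in the gas phase stands at 27.2 kcal/mol above the minimum at the reactant end of the path; C9-N1 is 1.99 Å long (bond order 0.24), C8-C9 is 1.74 Å long (0.80).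

The next matter is the top of the path and its place. According to the computed path, the transition state comes at 51% of the stretch of the path in which the bonds change. Seen through the bonds themselves, judged by how far the bond changes have come, the transition state is central. For the two bonds at C9 the calculation finds that at the transition state, C8-C9 and C9-N1 are about equally far along. Their individual progress is also available: C9-N1 reaches half of its change at 45% of the stretch of the path in which the bonds change, and C8-C9 reaches half of its change at 46% of that stretch. As to the form of the whole event, along the path the bonds change in one stage.

The height of the top is the quantity that remains. The path's own level yields a 41.1 kcal/mol barrier in electronic energy above the minimum at the reactant end of the path at B3LYP-D3(BJ)/def2-SVP in the gas phase. A single-point energy on the same geometries returns a 48.2 kcal/mol barrier in electronic energy above the minimum at the reactant end of the path at ωB97M-V/def2-TZVP//B3LYP-D3(BJ)/def2-SVP in the gas phase.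

What is left is the product end, where the question is how C9 now stands between its old partner C8 and its new partner N1, and what energy the molecule has there. At that end, 99% into the stretch of the path in which the bonds change, the electronic energy at B3LYP-D3(BJ)/def2-SVP in the gas phase stands at 24.5 kcal/mol above the minimum at the reactant end of the path; C9-N1 is 1.49 Å long (bond order 0.87), C8-C9 is 2.74 Å long (0.04).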